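`F[C:9]1=[CH:5][CH2:6][CH:1]=[CH:10][CH2:3]1>>F[c:9]1[cH:5][cH:6][cH:1][cH:10][cH:3]1.[H][H]`

`Fc1ccccc1[C:9]1=[CH:5][CH2:6][CH:1]=[CH:10][CH2:3]1>>Fc1ccccc1-[c:9]1[cH:5][cH:6][cH:1][cH:10][cH:3]1.[H][H]`

One class holds both reactions shown: taken from left to right as drawn, either one is a loss of dihydrogen from a cyclohexa-1,4-diene to an arene.

The single change between the two structures is the group on C9: a fluorine atom in the fluoro member, and in the 2-fluorophenyl member a 2-fluorophenyl group, bonded to C9 through the ring carbon next to the carbon that bears its fluorine. On the left-hand side of each reaction stands one six-membered ring with the double bonds C5-C9 and C10-C1 and the two methylene carbons C6 and C3, with H6 on C6 and H3 on C3. On the right-hand side stand two molecules: the arene with the group on C9, and dihydrogen. The right-hand side has the new bond H6-H3, and the bonds H6-C6 and C3-H3 are gone. The ring bonds C6-C5, C6-C1, C9-C3 and C3-C10 are drawn single on the left-hand side; on the right-hand side they stand as arene ring bonds, as do the two former double bonds. The group stands on C9 on both sides. C9 bears neither H6 nor H3; it lies next to C3 and is separated from C6 by C5.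

A difference of 1.0 kcal/mol or less is too close to call; above that, the lower reaction energy is the more negative or less positive one; the four reaction energies are electronic energies, computed for the gas phase; the four numbers rest on the structures optimised at B3LYP-D3(BJ)/def2-SVP; both reaction energies are defined alike: the difference between the separate, relaxed molecules of the two sides, with the left-hand side subtracted.

At M06-2X/def2-TZVP the fluoro member shows a reaction energy of 1.1 kcal/mol, the 2-fluorophenyl member one of -0.4 kcal/mol: a difference of 1.5 kcal/mol, and the 2-fluorophenyl member lies lower.

The fluoro member has a reaction energy of 2.4 kcal/mol at ωB97M-V/def2-TZVP, the 2-fluorophenyl member one of 1.2 kcal/mol; the 2-fluorophenyl member's reaction energy is the lower of the two, by 1.2 kcal/mol.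

The difference, the 2-fluorophenyl member's reaction energy less the fluoro member's, is what a formal exchange would cost or give: the 2-fluorophenyl member's reaction forwards together with the fluoro member's backwards.

Putting ωB97M-V/def2-TZVP in place of M06-2X/def2-TZVP shifts the fluoro member's reaction energy by +1.3 kcal/mol and the 2-fluorophenyl member's by +1.6 kcal/mol; the difference reads -1.5 kcal/mol at M06-2X/def2-TZVP and -1.2 kcal/mol at ωB97M-V/def2-TZVP and so changes by 0.3 kcal/mol.

Within the class (107 counted pairs from 71 reactions), 0.1 kcal/mol is the median size of a difference's change, 1.5 kcal/mol that of a reaction energy's shift; in eight pairs out of ten the change is 0.2 kcal/mol or less; 45 pairs can be ranked at M06-2X/def2-TZVP, and at ωB97M-V/def2-TZVP the ranking is unchanged in 43, reversed in none and lost, as too close, in 2; this pair was itself counted for the class.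

If a further pair from the class is to be judged, take the difference as it stands at M06-2X/def2-TZVP and use that value at ωB97M-V/def2-TZVP: eight pairs out of ten stay within 0.2 kcal/mol; the lower member stays the lower in 43 of 45 pairs that can be ranked; one reaction energy alone shifts by 1.5 kcal/mol in the median, at least double the 0.1 kcal/mol of a difference; what is measured is the change of level, not the error of either level.

For this pair the rule is off by 0.3 kcal/mol, a miss outside the 0.2 kcal/mol that covers eight pairs in ten; the 2-fluorophenyl member stays the lower member, at M06-2X/def2-TZVP and at ωB97M-V/def2-TZVP.

How often such an estimate holds was counted on some computed cases of the class; for further cases it may hold less often.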